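`C/[C:1](=[NH+:6]/[CH2-:2])[C:8](C)(N)[NH2:5]`

Let us put the bonds on the board. C2-N5 forms and C8-N5 breaks. That is the whole of the making and breaking, and it happens in the same step. We start from `C/[C:1](=[NH+:6]/[CH2-:2])[C:8](C)(N)[NH2:5]`. C2 is the methylene end that carries the formal negative charge. It is bonded to N6, which carries the formal positive charge and is drawn with a double bond to C1. C1 is joined to C8, and C8 holds a methyl group and two amino groups, one of them N5. So the amino group N5 leaves C8 and arrives at C2, across the chain C8, C1, N6, C2. In the product `C/[C:1]([NH:6][CH2:2][NH2:5])=[C:8](\C)N` both formal charges are gone. N6 is a plain amine nitrogen between C1 and C2. C1-C8 rises to a double bond as drawn.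

What do we want to know? How high is the saddle point for this amino shift, and what does the step give back once N5 has arrived at C2? And how does the number read when the same structures are handed to other levels?

A word on bookkeeping before any energy goes on the board: what follows is electronic energy at B3LYP-D3(BJ)/def2-SVP in the gas phase wherever nothing else is named, with each barrier counted from the minimum at the reactant end of the path. For the geometry's own level we write down a barrier of 40.1 kcal/mol in electronic energy above the minimum at the reactant end of the path at B3LYP-D3(BJ)/def2-SVP in the gas phase. Across the whole step the calculation finds a -30.2 kcal/mol reaction energy in electronic energy between the minima at the two ends of the path at B3LYP-D3(BJ)/def2-SVP in the gas phase.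

Now the single points, one level at a time. We take the next one and get a barrier of 37.6 kcal/mol in electronic energy above the minimum at the reactant end of the path at M06-2X/def2-TZVP//B3LYP-D3(BJ)/def2-SVP in the gas phase. As for the shift, set against B3LYP-D3(BJ)/def2-SVP, M06-2X/def2-TZVP//B3LYP-D3(BJ)/def2-SVP lowers the barrier, counted from the minimum at the reactant end of the path, by 2.4 kcal/mol, both in electronic energy in the gas phase. The two ends of the path are separated here by a -33.3 kcal/mol reaction energy in electronic energy between the minima at the two ends of the path at M06-2X/def2-TZVP//B3LYP-D3(BJ)/def2-SVP in the gas phase.

Then the third level, which returns a barrier of 34.8 kcal/mol in electronic energy above the minimum at the reactant end of the path at ωB97M-V/def2-TZVP//B3LYP-D3(BJ)/def2-SVP in the gas phase. For the two minima we note a -34.5 kcal/mol reaction energy in electronic energy between the minima at the two ends of the path at ωB97M-V/def2-TZVP//B3LYP-D3(BJ)/def2-SVP in the gas phase. On the barrier, set against B3LYP-D3(BJ)/def2-SVP, ωB97M-V/def2-TZVP//B3LYP-D3(BJ)/def2-SVP lowers the barrier, counted from the minimum at the reactant end of the path, by 5.3 kcal/mol, both in electronic energy in the gas phase.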